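In `[CH:8]#[N+:3][NH-:1]` a terminal carbon C8, bearing one hydrogen, is joined to the central nitrogen N3, which carries the formal positive charge, and N3 is joined to N1, which bears one hydrogen and the formal negative charge. The partner `CO/[CH:4]=[CH:2]\C` is an alkene: C4 carries a methoxy group, C2 carries a methyl group, and the two groups stand on the same side of the double bond. In the product `CO[C@H:4]1[NH:1][N:3]=[CH:8][C@H:2]1C` the ring has five members, with the methoxy-bearing C4 next to N1 and the methyl-bearing C2 next to C8.

Two new bonds are needed to get there. C8-C2 forms and N1-C4 forms. As drawn, C8-N3 drops to a double bond and C2-C4 drops to a single bond. At the saddle point the reacting atoms form a ring of five atoms. The saddle point and the minima on both sides were optimised at B3LYP-D3(BJ)/def2-SVP; each further level named below is a single point on those structures.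

Two questions remain open for this case. How high is the barrier at the geometry's own level? By how much does the number differ at each of the two further levels?

A convention comes before any energy: energies are given in electronic energy at B3LYP-D3(BJ)/def2-SVP in the gas phase, unless something else is named, and a barrier is counted from the separated molecules. For this cycloaddition the calculation finds that the barrier in electronic energy above the separated molecules in the gas phase, always with the saddle point and the minima on both sides as optimised at B3LYP-D3(BJ)/def2-SVP, comes to 2.8 kcal/mol at B3LYP-D3(BJ)/def2-SVP, 1.5 kcal/mol at B3LYP-D3(BJ)/6-31G(d) and 5.8 kcal/mol at ωB97X-D/def2-SVP.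

The reaction energies are taken in the same order of levels. At the geometry's own level the ring closure has a -64.0 kcal/mol reaction energy in electronic energy between the separate, relaxed molecules of the two sides at B3LYP-D3(BJ)/def2-SVP in the gas phase. With the second basis set the result is a -66.0 kcal/mol reaction energy in electronic energy between the separate, relaxed molecules of the two sides at B3LYP-D3(BJ)/6-31G(d)//B3LYP-D3(BJ)/def2-SVP in the gas phase. The third level yields a -72.9 kcal/mol reaction energy in electronic energy between the separate, relaxed molecules of the two sides at ωB97X-D/def2-SVP//B3LYP-D3(BJ)/def2-SVP in the gas phase.

What remains is the difference in barrier against the geometry's own level, one level at a time. Set against B3LYP-D3(BJ)/def2-SVP, B3LYP-D3(BJ)/6-31G(d)//B3LYP-D3(BJ)/def2-SVP lowers the barrier, counted from the separated molecules, by 1.4 kcal/mol, both in electronic energy in the gas phase. Set against B3LYP-D3(BJ)/def2-SVP, ωB97X-D/def2-SVP//B3LYP-D3(BJ)/def2-SVP raises the barrier, counted from the separated molecules, by 3.0 kcal/mol, both in electronic energy in the gas phase.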